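In `c1cc(-[c:6]2nc[cH:2][n:5][n:1]2)co1.Fc1ccccc1[C:4]#[CH:9]>>Fc1ccccc1-[c:4]1[cH:2]cn[c:6](-c2ccoc2)[cH:9]1.[N:1]#[N:5]` the bonds to make are C2-C4 and C6-C9, and the bonds to break are C2-N5 and N1-C6. The step drawn here, read from left to right, is a Diels-Alder reaction of a triazine or pyridazine with an alkyne in which dinitrogen leaves in the same kinetic step. From the saddle point the path followed at this level leads down to the aromatic ring and dinitrogen and passes the bicyclic adduct's geometry without stopping at a minimum.

Notes on the partners. The triazine `[cH:2]1cn[c:6](-c2ccoc2)[n:1][n:5]1` is a six-membered ring with three nitrogens. Going round from C6, it runs through N1, N5, C2, an unlabelled carbon bearing a hydrogen, and an unlabelled nitrogen, then back to C6. C2 carries a hydrogen. C6 carries a furan ring, attached through a furan carbon that has no bond to the furan oxygen. C2 and C6 are the two ring carbons bonded to the neighbouring pair N1 and N5.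

The alkyne `[CH:9]#[C:4]c1ccccc1F` is terminal: C9 carries a hydrogen, and C4 carries a benzene ring with fluorine on the ring carbon next to the attachment point. The hydrogen-bearing alkyne end C9 pairs with the furan-bearing C6, and the aryl-bearing C4 pairs with the hydrogen-bearing C2.

New in `Fc1ccccc1-[c:4]1[cH:2]cn[c:6](-c2ccoc2)[cH:9]1` is a pyridine ring, closed by C2-C4 and C6-C9, with the unlabelled nitrogen as its ring nitrogen. C4-C9, a triple bond in the alkyne, is now a ring bond. N1 and N5 leave the ring as `N#N`.

Gas phase, electronic energies, barriers from the separated molecules; the geometries come from B3LYP-D3(BJ)/def2-SVP. This step's barrier reads 25.0 kcal/mol at M06-2X/def2-TZVP and 23.8 kcal/mol at ωB97M-V/def2-TZVP, a move by -1.2 kcal/mol. Of its class 296 steps are computed alike: for them that move has a median of -0.5 kcal/mol, and eight of ten lie between -1.0 kcal/mol and -0.1 kcal/mol: this step lies under the lower end of that span. At -0.5 kcal/mol the class's median move adds little, so the allowance matters most; take what M06-2X/def2-TZVP gives for the barrier of a next step computed alike, add the class's median, and the result estimates the ωB97M-V/def2-TZVP barrier within an allowance of 0.5 kcal/mol: eight of ten or more of the steps counted came within the allowance. The bare distance between this step's two barriers is 1.2 kcal/mol; the class's median added gives a sum of 24.5 kcal/mol, 0.7 kcal/mol away: outside the allowance. This step is not among the 296 steps counted.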